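What sits at the reacting atoms of `C[CH2:9][CH:1](N)[CH:4]=O>>C/[CH:9]=[CH:1]\N.O=[CH2:4]`? C1 carries an amino group and one hydrogen, and it is bonded to both C4 and C9. C4 is the aldehyde carbon, with its oxygen and its own hydrogen. C9 is a methylene carbon that carries a methyl group and H9. The bonds that change in this step: a carbon-hydrogen bond forms, a carbon-carbon bond breaks, a carbon-hydrogen bond breaks and a carbon-carbon single bond becomes a double bond; the members of its class, steps that start from one molecule, drawn from two public data sets and recomputed here, share this pattern. The sorting looks at the changing bonds and at which of them share an atom, at nothing beyond in the molecule; the members hold up to 10 non-hydrogen atoms.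

Which molecules take part? The reactant `CCC(N)C=O` is a single amino aldehyde with a chain of four carbons, its amino group on the carbon next to the aldehyde carbon. Two molecules come out of it: the enamine `C/C=C\N` and formaldehyde, `C=O`.

Which bonds change? H9 moves from C9 to C4: C9-H9 breaks and C4-H9 forms. C1-C4 breaks, which separates the aldehyde carbon from the chain, and C1-C9 rises to a double bond. At the saddle point, the reacting atoms C1, C4, H9 and C9 form a ring of four atoms.

What is new in the products? The enamine has a double bond between C1 and C9, with the amino group and a hydrogen on C1 and the methyl group and a hydrogen on C9, the amino and methyl groups drawn on the same side of that double bond. In formaldehyde, C4 bears its oxygen, its original hydrogen and the former H9.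

The geometries come from B3LYP-D3(BJ)/def2-SVP; the barriers, electronic energies in the gas phase, count from the minimum at the reactant end of the path.

This step's barrier is 70.6 kcal/mol at M06-2X/def2-TZVP and 71.2 kcal/mol at ωB97M-V/def2-TZVP: it moves by +0.6 kcal/mol. For that change the class's median is +0.2 kcal/mol over 309 steps computed alike; eight of ten lie between -1.6 kcal/mol and +1.3 kcal/mol; this step lies inside that span. A small median move, +0.2 kcal/mol: the allowance is what to mind; for a next step computed alike expect the barrier at ωB97M-V/def2-TZVP within 1.8 kcal/mol of its barrier at M06-2X/def2-TZVP plus the class's median: it held in eight of ten or more of these steps. With nothing added this step's barriers at M06-2X/def2-TZVP and at ωB97M-V/def2-TZVP lie 0.6 kcal/mol apart; adding the median gives 70.8 kcal/mol and leaves 0.4 kcal/mol: within the allowance. This step is itself among the 309 steps counted.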